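`CC(=O)[C:2]1=[CH:3][CH:8]=[CH:5][C@H:1]1[Si:6](C)(C)C`

For the step that moves the trimethylsilyl group from C1 to C2 of the acetyl-substituted ring, what are the barrier, the lengths of the two silicon-carbon bonds that change at the transition state, and the position of the transition state along the path?

The forecaster could see the structures, the bonds that change, the level and the medium; it could see no number from the calculation. The reactant, `CC(=O)[C:2]1=[CH:3][CH:8]=[CH:5][C@H:1]1[Si:6](C)(C)C`, has the trimethylsilyl group and a hydrogen on C1, and the acetyl group on the neighbouring C2. The product, `CC(=O)[C@:2]1([Si:6](C)(C)C)[CH:3]=[CH:8][CH:5]=[CH:1]1`, has the silyl and acetyl groups both on C2. Si6-C2 forms and Si6-C1 breaks. C1-C5 and C3-C8 each rise to a double bond, while C2-C3 and C8-C5 each drop to a single bond.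

As drawn, from left to right, this step is a [1,5]-sigmatropic shift of a silyl group around a cyclopentadiene ring.

The forecaster pictured the silicon bridging C1 and C2 at the transition state. It reasoned that long, polarizable carbon-silicon bonds and low-lying empty orbitals on silicon should stabilize that bridge. It reasoned that the s-trans path would give silicon no stabilizing contact with the carbonyl oxygen, and it expected a somewhat raised barrier on that account. Si6-C1 should be stretched beyond a normal silicon-carbon length. Si6-C2 should be close to that length and marginally the longer of the two, since C2 would become a quaternary carbon. The forecaster concluded that this near symmetry would make the transition state central.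

The optimised saddle point has a single imaginary frequency of 258i cm-1, and the path has a single stage. The path opens with an Si6-C1 distance of 1.96 Å at the reactant end of the path. The saddle point then has an Si6-C1 distance of 2.23 Å at the transition state. The forecast of 2.30 Å for Si6-C1 is 0.07 Å longer than the calculated value and counts as a hit. The path closes with an Si6-C2 distance of 1.98 Å at the product end of the path, and the saddle point has an Si6-C2 distance of 2.26 Å at the transition state. The forecast of 2.40 Å for Si6-C2 is 0.14 Å longer than the calculated value and counts as a hit. Si6-C2 at the transition state, 2.26 Å, and Si6-C1, 2.23 Å, are about the same.

Charges and bond orders come next. Charges are IAO charges and bond orders are Wiberg bond orders in the IAO basis. The path runs from a charge of 1.13 e on Si6 at the reactant end of the path to a charge of 1.15 e on Si6 at the transition state. The atom that gives up the silicon goes from a charge of -0.36 e on C1 at the reactant end of the path to a charge of -0.23 e on C1 at the transition state. The atom that receives it goes from a charge of -0.06 e on C2 at the reactant end of the path to a charge of -0.15 e on C2 at the transition state. The saddle point has Si6-C1 with a bond order of 0.36 and Si6-C2 with a bond order of 0.33. Among the ring bonds, it has C1-C5 with a bond order of 1.39 and C3-C8 with a bond order of 1.48. Beside them stand C2-C3 with a bond order of 1.29 and C8-C5 with a bond order of 1.40. Along the path Si6-C1 and Si6-C2 change together. Si6-C1 makes up 48% of the stretching of the two forming and breaking bonds in the imaginary mode, and Si6-C2 makes up 52% of the stretching of the two forming and breaking bonds in the imaginary mode. Si6-C1 has made 53% of its change in bond order at the transition state, and Si6-C2 has made 48% of its change in bond order. The two forming and breaking bonds have made 51% of their change in bond order on average. The blind forecast that the transition state would be central holds: the saddle point is central.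

Now the energy. Barriers are counted from the minimum at the reactant end of the path; unless something else is named they are given in electronic energy, in the gas phase, at B3LYP-D3(BJ)/def2-SVP. Between the two ends the calculation places a 5.4 kcal/mol reaction energy in electronic energy between the minima at the two ends of the path at B3LYP-D3(BJ)/def2-SVP in the gas phase. Going from the gas phase to the SMD (solvation model based on density) continuum model of acetonitrile at B3LYP-D3(BJ)/def2-SVP, in electronic energy, moves the barrier, counted from the reactant at its lowest located minimum, by 0.2 kcal/mol, which counts as about the same. Going from the gas phase to the SMD (solvation model based on density) continuum model of toluene at B3LYP-D3(BJ)/def2-SVP, in electronic energy, moves the barrier, counted from the reactant at its lowest located minimum, by 0.0 kcal/mol, which counts as about the same. A first further value is a 12.6 kcal/mol barrier in electronic energy above the minimum at the reactant end of the path at M06-2X/6-31G(d)//B3LYP-D3(BJ)/def2-SVP in the gas phase. Next comes a 13.3 kcal/mol barrier in electronic energy above the minimum at the reactant end of the path at ωB97M-V/def2-TZVP//B3LYP-D3(BJ)/def2-SVP in the gas phase. Beside these stands a 15.2 kcal/mol barrier in electronic energy above the minimum at the reactant end of the path at ωB97X-D/def2-TZVP//B3LYP-D3(BJ)/def2-SVP in the gas phase. The barrier asked about comes to a 15.5 kcal/mol barrier in electronic energy above the minimum at the reactant end of the path at B3LYP-D3(BJ)/def2-SVP in the gas phase; the blind forecast of 17.0 kcal/mol for the barrier in electronic energy above the minimum at the reactant end of the path at B3LYP-D3(BJ)/def2-SVP in the gas phase lies 1.5 kcal/mol over the calculated value and counts as a hit.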